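When someone quotes "the barrier" of a step, which number is that?

Good question, and it is easiest to answer on one real step, so let us take this one: `Cc1cccc[n:3]1.CC[C@@H:8](C)[Cl:7]>>CC[C@H:8](C)[n+:3]1ccccc1C.[Cl-:7]`. Start with the left side and look at what sits around the reacting atoms. The first partner is a ring of six atoms, five carbons and one nitrogen. That nitrogen is N3, and the ring carbon next to it carries a methyl group. In the second partner, C8 carries Cl7, a hydrogen, a methyl group and an ethyl group. Now look at the right side. N3-C8 forms and C8-Cl7 breaks. The ring nitrogen now has a formal positive charge, and the chloride stands alone as an anion.

As drawn, from left to right, this step is a Menshutkin-type alkylation of an azine at nitrogen by an alkyl halide.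

Between those two ends lies one saddle point, and your question comes apart into three smaller ones. How high is it? Does that height stay put when the method for the energy changes? And what happens to it when the surrounding medium changes?

Any height needs a convention, so let us fix ours. Energies are given in electronic energy at ωB97M-V/def2-TZVP//B3LYP-D3(BJ)/ma-def2-SVP (with p functions on hydrogen) in a conductor-like polarizable continuum model of acetonitrile, unless something else is named, and a barrier is counted from the complex of the two partners; the geometries were optimised in that medium too.

With that settled, this step has a barrier in electronic energy above the complex of the two partners at ωB97M-V/def2-TZVP//B3LYP-D3(BJ)/ma-def2-SVP (with p functions on hydrogen) in a conductor-like polarizable continuum model of acetonitrile that comes to 24.3 kcal/mol.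

Now keep the structures exactly as they are and change the method for the energy alone. On the geometries optimised at B3LYP-D3(BJ)/ma-def2-SVP (with p functions on hydrogen), the saddle point's and those of the minima on both sides, the barrier in electronic energy above the complex of the two partners in a conductor-like polarizable continuum model of acetonitrile comes to 16.7 kcal/mol at B3LYP-D3(BJ)/ma-def2-SVP (with p functions on hydrogen), 25.3 kcal/mol at M06-2X/def2-TZVP, 24.5 kcal/mol at ωB97X-D/def2-TZVP and 24.3 kcal/mol at ωB97M-V/def2-TZVP.

The medium comes next, and we have three settings to compare. For the first, going from the gas phase to a conductor-like polarizable continuum model of dichloromethane at B3LYP-D3(BJ)/ma-def2-SVP (with p functions on hydrogen), both on the geometries optimised in a conductor-like polarizable continuum model of acetonitrile, in electronic energy, lowers the barrier, counted from the complex of the two partners, by 8.9 kcal/mol. For the second, going from the gas phase to a conductor-like polarizable continuum model of acetonitrile at B3LYP-D3(BJ)/ma-def2-SVP (with p functions on hydrogen), both on the geometries optimised in a conductor-like polarizable continuum model of acetonitrile, in electronic energy, lowers the barrier, counted from the complex of the two partners, by 10.1 kcal/mol. For the third, going from the gas phase to a conductor-like polarizable continuum model of water at B3LYP-D3(BJ)/ma-def2-SVP (with p functions on hydrogen), both on the geometries optimised in a conductor-like polarizable continuum model of acetonitrile, in electronic energy, lowers the barrier, counted from the complex of the two partners, by 10.3 kcal/mol.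

You will also want to know where the step leads once the saddle point is crossed.

The step has a reaction energy of -20.6 kcal/mol in electronic energy between the minima at the two ends of the path at B3LYP-D3(BJ)/ma-def2-SVP (with p functions on hydrogen) in a conductor-like polarizable continuum model of acetonitrile.

It also has a reaction energy of -13.2 kcal/mol in electronic energy between the minima at the two ends of the path at ωB97M-V/def2-TZVP//B3LYP-D3(BJ)/ma-def2-SVP (with p functions on hydrogen) in a conductor-like polarizable continuum model of acetonitrile.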